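Let us put the two reactants side by side on the board: `C[C:2](C)([CH:5]=O)[C:4](=O)[CH3:1]` and `C[C:2](C)([CH:5]=O)[C:4](=O)[CH2:1]N`. In each, C2 is a quaternary carbon that bears two methyl groups, the formyl carbon C5 and the ketone carbon C4. On the other side of C4 sits C1. In the hydrogen member C1 is a plain methyl carbon, in the amino member it is a methylene carbon that bears an amino group. That is the one change, and it sits directly on a reacting atom.

Reading reactant against products, `C[C:2](C)([CH:5]=O)[C:4](=O)[CH3:1]>>C[C:2](C)=[C:4]=O.O=[CH:5][CH3:1]`, we see what has to happen. C1-C4 breaks, C2-C5 breaks, and C1-C5 forms. C2-C4 rises to a double bond in the ketene product. The reacting atoms C1, C4, C2 and C5 form a ring of four atoms at the transition state. The amino member gives the same ketene `CC(C)=C=O` and the aldehyde `NCC=O`.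

What would one expect from the drawings alone? The forecaster pictured C1 as bound to both C4 and C5 at the saddle point. It reasoned that a carbon shifting between two carbonyl carbons should carry partial positive character. The forecaster argued that the nitrogen lone pair could feed density into C1, and that a hydrogen on C1 would do almost nothing of the kind. It thought that the reactant would not be stabilised to the same degree. The forecaster expected the amino member to have the lower barrier, and it expected a moderate gap, since in its view C1 would never be a full cation.

Before any energy goes on the board we fix our conventions: the level is B3LYP-D3/TZVP in the gas phase and the energies are given in electronic energy, unless something else is named; a barrier is counted from the reactant as the data set optimised it on its own. The energies are the RGD1 data set's own, at B3LYP-D3/TZVP; the set assigned each saddle point to its reaction with a trained classifier and reports no path followed from any of them at a DFT level; bond orders and charges are ours, at B3LYP-D3(BJ)/def2-SVP on the data set's geometries. As to which member: the blind forecast that the amino member would have the lower barrier holds: the barrier in electronic energy at B3LYP-D3/TZVP in the gas phase (above the reactant as the data set optimised it on its own) for the hydrogen member, 77.2 kcal/mol, is higher than that for the amino member, 73.1 kcal/mol. On the size of the difference, the blind forecast of 4.0 kcal/mol for the gap by which the amino member would lie below the other, both barriers taken in electronic energy at B3LYP-D3/TZVP in the gas phase (above the reactant as the data set optimised it on its own), came out 0.1 kcal/mol too small, which counts as a hit. Written as one difference between the members, the barrier in electronic energy at B3LYP-D3/TZVP in the gas phase (above the reactant as the data set optimised it on its own) of the amino member lies 4.1 kcal/mol below that of the hydrogen member.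

Where do the two steps come out? In the calculation the reaction energy in electronic energy at B3LYP-D3/TZVP in the gas phase (between the molecules of the two sides, each as the data set optimised it on its own) for the hydrogen member, 23.7 kcal/mol, and that for the amino member, 24.0 kcal/mol, are about the same, and the transition state is central in both members.

Now the saddle points themselves, and for those we need one more convention: by bond order is meant the Wiberg bond order in the IAO basis, by charge the IAO charge, at B3LYP-D3(BJ)/def2-SVP on the data set's geometries. The amino group stands on C1. We ask about the two bonds of C1 and find them in this list: the two members are about the same in the share of its change in bond order that C1-C5 has made, the share of its change in bond order that C1-C4 has made and the charge on C2, all at the transition state. The remaining breaking bond is C2-C5, and there the members differ: the share of its change in bond order that C2-C5 has made at the transition state of the hydrogen member, 25%, is smaller than that at the transition state of the amino member, 34%. Within the hydrogen member, at the transition state of the hydrogen member, C2-C5 is less advanced than C1-C5, and at the transition state of the hydrogen member, C1-C4 is further along than C2-C5. Within the amino member, at the transition state of the amino member, C1-C5 is less advanced than C1-C4, and at the transition state of the amino member, C2-C5 is less advanced than C1-C5.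

Then the charges around the ring. On the substituted carbon, the charge on C1 at the transition state of the hydrogen member, -0.55 e, is more negative than that at the transition state of the amino member, -0.25 e. By this measure, the forecaster's guess that C1 would carry partial positive character does not hold in either member. On the formyl carbon, the charge on C5 at the transition state of the amino member, 0.17 e, is more negative than that at the transition state of the hydrogen member, 0.21 e. On the ketone carbon, the charge on C4 at the transition state of the hydrogen member, 0.52 e, is more positive than that at the transition state of the amino member, 0.48 e. Which charge goes with the barrier in this pair?

In this pair the lower barrier in electronic energy at B3LYP-D3/TZVP in the gas phase goes with the less positive charge on C4 at the transition state.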